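Bonds to make and break, read off `s1c(Cl)cc(c1Cl)-c1[c:2]c(OC[CH:9]=[CH2:7])c(C(O)=O)cc1>>c1(c2OC[CH:9][CH2:7][c:2]2c(cc1)-c1cc(sc1Cl)Cl)C(O)=O`: C7-C2 is the new bond, and nothing is drawn as breaking. C7-C9 falls to a single bond. As drawn, the step is an attack of an aryl radical on an allyl group that makes a six-membered ring.

Neighbours next. C2 is the ring carbon with no hydrogen, the radical centre, flanked by the carbon carrying the dichlorothienyl group and the carbon carrying the ether oxygen. That oxygen is tied through a methylene group to C9, and C7 is the terminal methylene of the alkene. The carboxylic acid group sits on the ring carbon next to the ether carbon. In the product the unpaired electron is drawn on C9, inside the new ring.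

Open points for me: how close do C7 and C2 sit at the transition state, and what does the alkene bond look like there? Reference value for the alkene in the optimised reactant: the calculation yields C7-C9 of length 1.32 Å at the start of the path. The saddle point structure shows C7-C9 of length 1.35 Å at the saddle, alongside C7-C2 measuring 2.33 Å in the transition structure. For the other side of the step, note C7-C2 at 1.51 Å at the path's product end, paired with C7-C9 of length 1.48 Å at the product end.

Now the energies: how high is the climb, and where does the step land? The origin of energies and structures is a neural network potential, OrbMol v2. For what comes next, gas-phase free energy (low modes after Grimme, 1 atm and 298 K) is meant, measured from the minimum on the reactant side. The calculation finds a barrier of 6.6 kcal/mol. For the whole step it puts a reaction energy of -36.2 kcal/mol, between the path's two minima. The path began from a single initial conformer. The potential stands in for ωB97M-V with def2-TZVPD.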